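`N#Cc1cccc([C:8]#[N+:7][CH2-:3])c1.c1coc([C:5]#[N:9])n1`

Look first at what stays the same. Both reactions use the molecule `N#Cc1cccc([C:8]#[N+:7][CH2-:3])c1`. You can read its reactive stretch straight off the drawing: C8 carries a benzene ring with a cyano group on it, N7 stands next to C8, and C3 is the methylene end on N7. The second molecule in both reactions brings a cyano group of its own, with C5 bonded to N9. Here is the reaction in full: `N#Cc1cccc([C:8]#[N+:7][CH2-:3])c1.c1coc([C:5]#[N:9])n1>>N#Cc1cccc([C:8]2=[N:7][CH2:3][N:9]=[C:5]2c2ncco2)c1`. Two new bonds form, C8-C5 and C3-N9, and they close a ring. C5-N9 and N7-C8 are drawn triple on the left and double on the right.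

So what is changed? Only the group on C5. The oxazol-2-yl member uses `[N:9]#[C:5]c1ncco1`, and the 3,5-difluorophenyl member uses `[N:9]#[C:5]c1cc(F)cc(F)c1`. C5 is one end of the new bond C8-C5, so the change sits directly on a reacting atom, while C3-N9 lies one atom further off.

That leaves you three questions. What happens to the barrier? Do the two new bonds respond in the same way? And where does each reaction end?

Take the barrier. Energies are given in electronic energy at ωB97M-V/def2-TZVP//B3LYP-D3(BJ)/def2-SVP in the gas phase and a barrier is counted from the separated molecules, unless something else is named. Going from the 3,5-difluorophenyl member to the oxazol-2-yl member lowers the barrier in electronic energy above the separated molecules at ωB97M-V/def2-TZVP//B3LYP-D3(BJ)/def2-SVP in the gas phase by 2.4 kcal/mol, from 6.0 kcal/mol to 3.6 kcal/mol.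

Now put the two transition states next to each other and judge them for yourself. The bond orders are of Wiberg's kind, in the IAO basis and the charges are IAO charges, at B3LYP-D3(BJ)/def2-SVP. Where on the path does the saddle point lie? The transition state is early in both members.

Begin with C8-C5, the bond at the atom that carries the group, and then take C3-N9. How far has each come, and what sits on the carbons? The two members are about the same in the share of its change in bond order that C8-C5 has made, the share of its change in bond order that C3-N9 has made, the charge on C8, the charge on C3 and the charge on C5, all at the transition state. And within one member, how do the two bonds compare? C8-C5 and C3-N9 are about equally far along at the transition state of the 3,5-difluorophenyl member.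

Next, the nitrogen of the cyano group on the varied partner. The 3,5-difluorophenyl member has N9 with a charge of -0.29 e at the transition state of the 3,5-difluorophenyl member. The oxazol-2-yl member has N9 with a charge of -0.27 e at the transition state of the oxazol-2-yl member.

Where does the step end? The reaction energy in electronic energy between the separate, relaxed molecules of the two sides at ωB97M-V/def2-TZVP//B3LYP-D3(BJ)/def2-SVP in the gas phase for the 3,5-difluorophenyl member, -65.5 kcal/mol, is higher than that for the oxazol-2-yl member, -68.5 kcal/mol.

One more comparison remains, from the method behind the optimised geometries. The barrier in electronic energy above the separated molecules at B3LYP-D3(BJ)/def2-SVP in the gas phase for the oxazol-2-yl member, 1.2 kcal/mol, is lower than that for the 3,5-difluorophenyl member, 2.8 kcal/mol.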